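`C[C:8]1=[C:1](C)[N:7]1[CH:6]=O`

Bonds to track: C1-C6 forms and N7-C6 breaks. That is the whole business as far as drawn single bonds go. The formyl carbon C6 leaves the ring nitrogen N7 and lands on the neighbouring ring carbon C1.

Structures. The reactant `C[C:8]1=[C:1](C)[N:7]1[CH:6]=O` is a three-membered ring of C8, C1 and N7, with a methyl group on each ring carbon and the formyl group on N7. The product `C[C:8]1=[N:7][C:1]1(C)[CH:6]=O` keeps the same three ring atoms. C1 now carries both its methyl group and the formyl group, so it has four single bonds. The ring double bond has to move along with this: C1-C8 drops to a single bond, and N7-C8 rises to a double bond. Whole step for reference: `C[C:8]1=[C:1](C)[N:7]1[CH:6]=O>>C[C:8]1=[N:7][C:1]1(C)[CH:6]=O`.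

At the saddle point the reacting atoms form a ring of three atoms: C6 bridging N7 and C1.

Geometries: the saddle point and the minima on both sides were optimised at B3LYP-D3(BJ)/def2-SVP in the gas phase. Every other level below is a single point on those geometries.

Questions to keep in mind. How high is the climb for moving C6 across? How much does that number move when the dispersion term is taken out? How much when the level is changed altogether? And what does each level give for the reaction energy?

Convention, stated once: barriers are counted from the minimum at the reactant end of the path; unless something else is named they are given in electronic energy, in the gas phase, at B3LYP-D3(BJ)/def2-SVP.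

Starting with the geometry's own level, the calculation gives a 35.1 kcal/mol barrier in electronic energy above the minimum at the reactant end of the path at B3LYP-D3(BJ)/def2-SVP in the gas phase. For the ends of the path it gives a reaction energy in electronic energy between the minima at the two ends of the path at B3LYP-D3(BJ)/def2-SVP in the gas phase that comes to -25.9 kcal/mol.

Next, the same without the dispersion term. The calculation gives a 35.4 kcal/mol barrier in electronic energy above the minimum at the reactant end of the path at B3LYP/def2-SVP//B3LYP-D3(BJ)/def2-SVP in the gas phase. Put as a shift, at B3LYP-D3(BJ)/def2-SVP, in electronic energy, the D3(BJ) dispersion term moves the barrier, counted from the minimum at the reactant end of the path, by 0.3 kcal/mol, which counts as about the same. The matching energy change across the step is a reaction energy in electronic energy between the minima at the two ends of the path at B3LYP/def2-SVP//B3LYP-D3(BJ)/def2-SVP in the gas phase that comes to -25.3 kcal/mol.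

Then the third level. Here the calculation gives a 34.5 kcal/mol barrier in electronic energy above the minimum at the reactant end of the path at ωB97M-V/def2-TZVP//B3LYP-D3(BJ)/def2-SVP in the gas phase. Across the step it gives a reaction energy in electronic energy between the minima at the two ends of the path at ωB97M-V/def2-TZVP//B3LYP-D3(BJ)/def2-SVP in the gas phase that comes to -26.7 kcal/mol. As for the shift against the geometry's own level, going from B3LYP-D3(BJ)/def2-SVP to ωB97M-V/def2-TZVP//B3LYP-D3(BJ)/def2-SVP, in electronic energy in the gas phase, moves the barrier, counted from the minimum at the reactant end of the path, by 0.6 kcal/mol, which counts as about the same.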